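Let us put both on the board and look at them for a moment. The first reaction is `O=c1o[cH:7][cH:3][nH:9]1>>O=C1O[CH2:7][C-:3]=[NH+:9]1`, and the second reaction is `[H]/[N:4]=[C:8]1/CO[C@H:10](C)[O:12]1>>C[C@H:10]1OC[C:8](=[O:12])[NH:4]1`. Do these two barriers keep their order, and their distance from one another, all the way from electronic energy to free energy?

We start with the first reaction and read its reactant, `O=c1o[cH:7][cH:3][nH:9]1`. It is a ring of five atoms: a carbonyl carbon, an oxygen, two carbons that each bear a hydrogen, and a nitrogen that bears a hydrogen. The carbonyl carbon is bonded to the ring oxygen on one side and to N9 on the other. C7 is bonded to the ring oxygen and to C3, and C3 is bonded to N9 and carries H3. What moves is H3. C3-H3 breaks and C7-H3 forms, a shift of a hydrogen from one ring carbon to its neighbour. In the drawing C3-C7 drops to a single bond and N9-C3 rises to a double bond. The product, `O=C1O[CH2:7][C-:3]=[NH+:9]1`, has a methylene group at C7, a C3 stripped of its hydrogen and given a formal negative charge, and an N9 that still bears its hydrogen and now has a formal positive charge. The ring oxygen and the carbonyl group are untouched in the drawing. At the transition state three of the four named atoms form a ring, and a bond that changes lies outside it.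

Now the second reaction, whose reactant is `[H]/[N:4]=[C:8]1/CO[C@H:10](C)[O:12]1`. Again we have a ring of five atoms, this time with two oxygens and three carbons in it, and the nitrogen stands outside the ring. C8 is a ring carbon with a double bond to N4, and N4 bears a hydrogen. C8 is also bonded to O12 and to a ring methylene group. C10 carries a methyl group and a hydrogen, and it is bonded to O12 and to the other ring oxygen. Here C10 changes its partner: C10-O12 breaks and C10-N4 forms. C8-O12 rises to a double bond and C8-N4 drops to a single bond. In the product, `C[C@H:10]1OC[C:8](=[O:12])[NH:4]1`, N4 is a member of the ring and O12 stands outside it as a carbonyl oxygen on C8. What was an imine carbon bearing an oxygen is now an amide carbon. The product ring again has five atoms. At the transition state the reacting atoms form a ring of four atoms.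

Where are the two alike on the board? Each starts as a ring of five atoms and ends as a ring of five atoms. Each has one bond that forms, one that breaks, and two that change their order in the drawing, one of them a carbon-nitrogen bond. In each, an atom moves from one place to another within one molecule. Where do they part? In the first reaction the atom that moves is a hydrogen, and it goes from carbon to carbon; in the second reaction it is a carbon with its methyl group, and it goes from oxygen to nitrogen. The first reaction ends with two formal charges that were absent at the start; the second reaction is drawn free of charges on both sides. The second reaction has a methyl group and a stereocentre, and the first reaction has neither. The second reaction trades one ring member for another, while the first reaction keeps the members of its ring.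

For the count we are about to make, one or more of the bonds that form or break in the first reaction end at a hydrogen atom, in the second reaction none does; both start from one molecule and end as one.

Each barrier is counted from the minimum at the reactant end of the path; all stand at ωB97M-V/def2-TZVP on geometries from B3LYP-D3(BJ)/def2-SVP in the gas phase. The frequencies at B3LYP-D3(BJ)/def2-SVP give the zero-point and thermal terms; the temperature is 298.15 K. The barrier of the first reaction, kind by kind, in kcal/mol: 55.5 (electronic energy), 52.8 (with zero-point energy), 52.7 (enthalpy), 52.9 (free energy, harmonic, 1 atm), 52.9 (free energy, low modes after Grimme, 1 M). From electronic energy to free energy, the second reaction's barrier in kcal/mol reads 57.5, 54.8 (zero-point energy added), 55.2 (enthalpy), 54.4 (free energy, harmonic, 1 atm), 54.4 (free energy, low modes after Grimme, 1 M).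

What does zero-point energy do to each of them? Adding zero-point energy moves the first reaction's barrier by -2.7 kcal/mol and the second's by -2.7 kcal/mol: about the same step in both. Which step along the five kinds of energy stands out in size? The largest single step in size is the same in both reactions, zero-point energy: -2.7 kcal/mol in the first, -2.7 kcal/mol in the second. How does each zero-point step stand among reactions of its own sort? In the calculation, the first reaction's zero-point step, -2.7 kcal/mol, lies between the first and the last tenth of the 2,905 computed reactions from one molecule with a hydrogen among the atoms whose bonds form or break: median -3.7 kcal/mol, first and last tenth -5.5 kcal/mol and -2.6 kcal/mol. Likewise, among the 4,114 computed reactions from one molecule with no hydrogen among the atoms whose bonds form or break the zero-point step has a median of -1.8 kcal/mol and its first and last tenth at -3.3 kcal/mol and -0.8 kcal/mol: the second reaction's, -2.7 kcal/mol, lies between these two tenths.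

Then comes the standard state. Moving the standard state from 1 atm to 1 M leaves both free-energy barriers as they are: in each reaction one species goes in and one saddle point comes out.

Now we return to the question on the board. Counted as the first reaction's barrier less the second's, the gap is -2.0 kcal/mol in electronic energy and -1.5 kcal/mol in free energy (low modes after Grimme, 1 M): it has moved by less than 1.0 kcal/mol. And what do many such pairs show for the zero-point step? In 82 of 100 pairs of this kind the zero-point step is the lower where a hydrogen is among the atoms whose bonds form or break; in this pair the two steps are about the same.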